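Student: For `C=C/[CH:3]=[N+:7](/C)[O-:8].FC(F)[C:5]1=[CH:2]CCC1>>C=C[C@H:3]1[N:7](C)[O:8][C@@:5]2(C(F)F)CCC[C@@H:2]12`, how high is the barrier, and how far does that number differ from one level of theory to another?

Tutor: Let us start with the bonds, and then work through the levels one at a time. C3-C2 and O8-C5 are the two bonds that form, and they close a new ring. Nothing breaks as drawn. C3-N7 drops to a single bond, and C2-C5 drops to a single bond as well.

As drawn, from left to right, this step is a 1,3-dipolar cycloaddition of a nitrone to an alkene. The group on the reacting carbon of the ring sits under the dipole's middle atom, and the ring that holds the reacting double bond points away from that atom.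

At the saddle point the reacting atoms C3, N7, O8, C5 and C2 form a ring of five atoms. That saddle point and the minima on both sides were optimised at B3LYP-D3(BJ)/def2-SVP, and every other level here is a single point on those geometries. Two questions are open. How high is the barrier at the geometry's own level, and what does the reaction energy come to? What do the other levels give for the same structures?

The level is B3LYP-D3(BJ)/def2-SVP in the gas phase, the energies are given in electronic energy and a barrier is counted from the separated molecules, unless something else is named. For this step the calculation finds an 8.4 kcal/mol barrier above the separated molecules, in electronic energy at B3LYP-D3(BJ)/def2-SVP in the gas phase. Beside that barrier stands a reaction energy that comes to -28.7 kcal/mol between the separate, relaxed molecules of the two sides, in electronic energy at B3LYP-D3(BJ)/def2-SVP in the gas phase.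

Now for the single points, beginning with B3LYP/6-31G(d). Here the saddle point lies at a 20.1 kcal/mol barrier above the separated molecules, in electronic energy at B3LYP/6-31G(d)//B3LYP-D3(BJ)/def2-SVP in the gas phase. The two sides are separated by a reaction energy that comes to -20.1 kcal/mol between the separate, relaxed molecules of the two sides, in electronic energy at B3LYP/6-31G(d)//B3LYP-D3(BJ)/def2-SVP in the gas phase. In electronic energy in the gas phase, the change from B3LYP-D3(BJ)/def2-SVP to B3LYP/6-31G(d)//B3LYP-D3(BJ)/def2-SVP raises the barrier, counted from the separated molecules, by 11.7 kcal/mol.

What about B3LYP-D3(BJ)/6-31G(d), which carries the same basis set with the dispersion term added? This single point yields an 8.4 kcal/mol barrier above the separated molecules, in electronic energy at B3LYP-D3(BJ)/6-31G(d)//B3LYP-D3(BJ)/def2-SVP in the gas phase. With it comes a reaction energy that comes to -29.6 kcal/mol between the separate, relaxed molecules of the two sides, in electronic energy at B3LYP-D3(BJ)/6-31G(d)//B3LYP-D3(BJ)/def2-SVP in the gas phase. In electronic energy in the gas phase, the change from B3LYP-D3(BJ)/def2-SVP to B3LYP-D3(BJ)/6-31G(d)//B3LYP-D3(BJ)/def2-SVP moves the barrier, counted from the separated molecules, by 0.0 kcal/mol: the two values count as about the same.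

Then come three levels that share a basis set, and PBE0-D3(BJ)/def2-TZVP is the one to take up next. The saddle point now stands at a 14.7 kcal/mol barrier above the separated molecules, in electronic energy at PBE0-D3(BJ)/def2-TZVP//B3LYP-D3(BJ)/def2-SVP in the gas phase. For the two sides the calculation has a reaction energy that comes to -28.3 kcal/mol between the separate, relaxed molecules of the two sides, in electronic energy at PBE0-D3(BJ)/def2-TZVP//B3LYP-D3(BJ)/def2-SVP in the gas phase. In electronic energy in the gas phase, the change from B3LYP-D3(BJ)/def2-SVP to PBE0-D3(BJ)/def2-TZVP//B3LYP-D3(BJ)/def2-SVP raises the barrier, counted from the separated molecules, by 6.3 kcal/mol.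

And M06-2X/def2-TZVP? On the same structures it assigns a 16.1 kcal/mol barrier above the separated molecules, in electronic energy at M06-2X/def2-TZVP//B3LYP-D3(BJ)/def2-SVP in the gas phase. Its figure for the two sides is a reaction energy that comes to -31.8 kcal/mol between the separate, relaxed molecules of the two sides, in electronic energy at M06-2X/def2-TZVP//B3LYP-D3(BJ)/def2-SVP in the gas phase. In electronic energy in the gas phase, the change from B3LYP-D3(BJ)/def2-SVP to M06-2X/def2-TZVP//B3LYP-D3(BJ)/def2-SVP raises the barrier, counted from the separated molecules, by 7.7 kcal/mol.

The remaining level is ωB97X-D/def2-TZVP. Its single point gives an 18.1 kcal/mol barrier above the separated molecules, in electronic energy at ωB97X-D/def2-TZVP//B3LYP-D3(BJ)/def2-SVP in the gas phase. Alongside stands a reaction energy that comes to -28.7 kcal/mol between the separate, relaxed molecules of the two sides, in electronic energy at ωB97X-D/def2-TZVP//B3LYP-D3(BJ)/def2-SVP in the gas phase. In electronic energy in the gas phase, the change from B3LYP-D3(BJ)/def2-SVP to ωB97X-D/def2-TZVP//B3LYP-D3(BJ)/def2-SVP raises the barrier, counted from the separated molecules, by 9.7 kcal/mol.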